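`[H]/N=[C:5](/[N:8]=[N:3]/[H])[CH3:4]`

On C5 sit the methyl carbon C4, an imine nitrogen with one hydrogen, and N8, and the step as drawn is `[H]/N=[C:5](/[N:8]=[N:3]/[H])[CH3:4]>>[H]/N=[C-:5]/[N+:8](=[N:3]/[H])[CH3:4]`. A carbon-nitrogen bond forms and a carbon-carbon bond breaks: this step and the other members of its class, steps that start from one molecule, taken from two public data sets and computed anew, share this pattern of bonds. The class takes in which changing bonds share an atom and leaves out all else in a structure; in size the members go up to 10 non-hydrogen atoms. The reactant is one open chain of four heavy atoms with a single branch: imine nitrogen, C5, N8 and N3 in a row, with C4 as the branch on C5. C5 is double-bonded to the imine nitrogen and single-bonded to C4 and N8, and it carries no hydrogen. N8 has two neighbours, C5 and N3, no hydrogen, and a double bond to N3. N3 ends the chain and bears one hydrogen. No formal charge is drawn anywhere on the reactant. C5 and N8 are directly bonded, so the old and the new partner of C4 are neighbours. C4-C5 breaks and C4-N8 forms in the same step. The product has the methyl group on N8, which now bears three neighbours, C4, C5 and N3, and a formal plus charge; C5 now bears two neighbours, the imine nitrogen and N8, and a formal minus charge. Measured from the minimum at the reactant end of the path, the two barriers share one level, B3LYP-D3(BJ)/def2-SVP in the gas phase, which also gave geometries and harmonic frequencies; in this class one molecule passes through the saddle point. To the electronic barrier is added the change in zero-point energy, the energy that a molecule's vibrations keep even at absolute zero. A correction of -3.5 kcal/mol leads from this step's barrier of 73.7 kcal/mol in electronic energy to 70.2 kcal/mol with zero-point energy. 250 steps of the class are counted: their median correction is -2.1 kcal/mol, and four of five run from -3.1 kcal/mol to -1.7 kcal/mol; this step's correction lies under that range. On a further step of the class take 2.1 kcal/mol off the electronic barrier and keep a margin of 1.0 kcal/mol: that held in at least four of five counted steps. On this step the rule predicts 71.6 kcal/mol, the calculation finds 70.2 kcal/mol, 1.4 kcal/mol away, outside the margin. On the same geometries the more reliable ωB97M-V/def2-TZVP gives this step an electronic barrier of 82.9 kcal/mol.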